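`FC(F)C[C:5]#[CH:9].C[B:2](Cl)[Cl:7]`

How high is the barrier of this step, and which of the several numbers I keep seeing is the barrier?

Let us begin with the structures. On one side stands a terminal alkyne: C5 carries a methylene group that leads on to a carbon with two fluorines, and C9 is the end carbon with its hydrogen. On the other side stands a boron atom, B2, which carries a methyl group and two chlorines, one of them Cl7.

The reaction as drawn is `FC(F)C[C:5]#[CH:9].C[B:2](Cl)[Cl:7]>>C[B:2](Cl)/[C:5](CC(F)F)=[CH:9]\[Cl:7]`. Reading across it, C5-B2 forms, C9-Cl7 forms and B2-Cl7 breaks, and the triple bond C5-C9 ends up as a double bond. The step drawn here, read from left to right, is a haloboration of an alkyne, boron and the halogen adding to one side over four centres.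

Your question has several parts. How high does the saddle point between these two ends lie? From where is that height counted? How far does the number move when the level of theory or the surrounding medium is changed?

We need a convention before any energy: here the level is ωB97M-V/def2-TZVP//B3LYP-D3(BJ)/def2-SVP in the gas phase, energies are told in electronic energy and a barrier is measured from the separated molecules, save where something else is named. On that footing the calculation gives an 18.7 kcal/mol barrier at ωB97M-V/def2-TZVP//B3LYP-D3(BJ)/def2-SVP in the gas phase, in electronic energy, above the separated molecules.

Now the starting point. For the same saddle point there is also a 22.6 kcal/mol barrier at ωB97M-V/def2-TZVP//B3LYP-D3(BJ)/def2-SVP in the gas phase, in electronic energy, above the complex of the two partners.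

How far apart do the two zeros lie at the level of the geometries? Counted from the complex of the two partners the barrier in electronic energy at B3LYP-D3(BJ)/def2-SVP in the gas phase is 5.7 kcal/mol higher than counted from the separated molecules. One caution: in a basis of this size each partner borrows the other's basis functions once the two are close, which lowers the complex and the transition state by a few kcal/mol against the separated molecules (basis-set superposition).

Next, keep every structure as it is and change the method alone. On the geometries optimised at B3LYP-D3(BJ)/def2-SVP, the saddle point's and those of the minima on both sides, the barrier in electronic energy above the separated molecules in the gas phase comes to 15.2 kcal/mol at B3LYP-D3(BJ)/def2-SVP, 14.1 kcal/mol at B3LYP-D3(BJ)/6-31G(d), 17.2 kcal/mol at M06-2X/6-31G(d), 20.9 kcal/mol at M06-2X/def2-TZVP and 18.7 kcal/mol at ωB97M-V/def2-TZVP. Two of these steps can be spelled out as shifts. Going from B3LYP-D3(BJ)/def2-SVP to M06-2X/6-31G(d)//B3LYP-D3(BJ)/def2-SVP, in electronic energy in the gas phase, raises the barrier, counted from the separated molecules, by 2.0 kcal/mol. Likewise, going from B3LYP-D3(BJ)/def2-SVP to M06-2X/def2-TZVP//B3LYP-D3(BJ)/def2-SVP, in electronic energy in the gas phase, raises the barrier, counted from the separated molecules, by 5.7 kcal/mol.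

Last comes the medium. What happens to the barrier once a continuum surrounds the molecules? Going from the gas phase to a conductor-like polarizable continuum model of acetonitrile at B3LYP-D3(BJ)/def2-SVP, in electronic energy, lowers the barrier, counted from the separated molecules, by 1.7 kcal/mol. With the other model of that solvent, going from the gas phase to the SMD (solvation model based on density) continuum model of acetonitrile at B3LYP-D3(BJ)/def2-SVP, in electronic energy, lowers the barrier, counted from the separated molecules, by 1.8 kcal/mol. For the second solvent, going from the gas phase to a conductor-like polarizable continuum model of toluene at B3LYP-D3(BJ)/def2-SVP, in electronic energy, moves the barrier, counted from the separated molecules, by 0.9 kcal/mol: the two values count as about the same. With its other model, going from the gas phase to the SMD (solvation model based on density) continuum model of toluene at B3LYP-D3(BJ)/def2-SVP, in electronic energy, moves the barrier, counted from the separated molecules, by 0.7 kcal/mol: the two values count as about the same.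

Where does the step lead? The path ends in `C[B:2](Cl)/[C:5](=[CH:9]\[Cl:7])CC(F)F`, with boron on C5 and chlorine on C9.

The path has a -12.8 kcal/mol reaction energy at B3LYP-D3(BJ)/def2-SVP in the gas phase, in electronic energy, between the minima at the two ends of the path. The step ends with a -10.8 kcal/mol reaction energy at ωB97M-V/def2-TZVP//B3LYP-D3(BJ)/def2-SVP in the gas phase, in electronic energy, between the minima at the two ends of the path.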